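`C[C:1](C)([S@+:3]([CH2-:9])[c:4]1ccc([N+](=O)[O-])cc1)[CH3:6]>>O=[N+]([O-])c1cc[c:4]([S:3][CH3:9])cc1.C[C:1](C)=[CH2:6]`

`C[C:1](C)([S@@+:3](c1cc(F)cc(F)c1)[CH2-:9])[CH3:6]>>Fc1cc(F)cc([S:3][CH3:9])c1.C[C:1](C)=[CH2:6]`

Taken from left to right as drawn, each of the two reactions is an alpha',beta elimination of a free sulfonium ylide over five centres, the ylide carbon taking the beta hydrogen, giving an alkene and a sulfide.

The 4-nitrophenyl member and the 3,5-difluorophenyl member share their reacting atoms and one of their two products. Each left-hand side holds a single molecule, a sulfonium ylide in which S3, formally positive, carries three carbon atoms: C1 of a tert-butyl group, the formally negative methylene carbon C9, and the ring carbon C4. C1 bears C6, which holds H6, and two methyl groups besides. Each right-hand side holds two molecules. One is the alkene, identical in both reactions, with C6 as its terminal methylene carbon. The other is the sulfide, in which S3 is bonded to C4 and to C9, a methyl carbon on this side. Between the two sides, in both reactions, H6-C9 forms, H6-C6 breaks, C1-S3 breaks, and C6-C1 rises to a double bond. The formal charges on S3 and C9 are absent on the right-hand side.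

The one group changed is the aryl group bound to S3 through C4: 4-nitrophenyl in the one member, 3,5-difluorophenyl in the other. On the left-hand side it sits directly on S3, an atom whose bonds change, and on the right-hand side it sits on S3 within the sulfide. The nitro group stands para to C4 and the two fluorine atoms stand meta to C4: within the aryl group, these substituents lie further off, on ring atoms.

The four reaction energies are electronic energies, computed at B3LYP-D3(BJ)/def2-SVP; right-hand side less left-hand side, taken between the separate, relaxed molecules of the two sides: that is either member's reaction energy; structures are not part of the comparison: reactants and products are the gas-phase ones in both media; reaction energies are ranked with their signs, the more negative being the lower, and not ranked at 1.0 kcal/mol or less apart.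

In the gas phase, -34.7 kcal/mol is computed as the reaction energy of the 4-nitrophenyl member, -33.6 kcal/mol as that of the 3,5-difluorophenyl member; the 4-nitrophenyl member's reaction energy is the lower of the two, by 1.1 kcal/mol.

The 4-nitrophenyl member's reaction energy in a conductor-like polarizable continuum model of toluene amounts to -35.2 kcal/mol, the 3,5-difluorophenyl member's to -33.9 kcal/mol; the two differ by 1.3 kcal/mol, with the 4-nitrophenyl member the lower.

Run the 3,5-difluorophenyl member's reaction forwards and the 4-nitrophenyl member's backwards, on paper: the energy of that exchange is the 3,5-difluorophenyl member's reaction energy less the 4-nitrophenyl member's.

The 4-nitrophenyl member's reaction energy shifts by -0.5 kcal/mol between the gas phase and the conductor-like model of toluene; the 3,5-difluorophenyl member's shifts by -0.3 kcal/mol; the difference was +1.1 kcal/mol and becomes +1.3 kcal/mol: a change of 0.2 kcal/mol.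

In this class, where 45 pairs of 38 reactions are counted, a reaction energy shifts by 0.5 kcal/mol in the median, a difference by 0.2 kcal/mol (sizes only); eight in ten differences change by 0.5 kcal/mol at most; 33 pairs can be ranked in the gas phase, and in the conductor-like model of toluene the ranking is unchanged in 32, reversed in none and lost, as too close, in 1; this pair is one of the pairs counted for the class.

In the case of one more pair from this class, the difference in the conductor-like model of toluene can be put equal to the one in the gas phase, a rule that is off by 0.5 kcal/mol or less eight times out of ten; the ranking is kept in 32 of 33 ranked pairs; a difference changes by 0.2 kcal/mol in the median, a reaction energy on its own shifts by 0.5 kcal/mol: at least twice as much; agreement between the two settings is counted; the accuracy of the continuum model is a separate matter.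

In this pair the difference changes by 0.2 kcal/mol, within the rule's 0.5 kcal/mol; the ranking is the same both times: the 4-nitrophenyl member lies lower in the gas phase and in the conductor-like model of toluene.

How often such an estimate holds was counted on some computed cases of the class; for further cases it may hold less often.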